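Both sides of the step carry the same bonds, the same stereocentre on the pyrrolidine ring and the same aromatic frame. Here is the molecule: `FC(F)(F)c1onc(-c2ccccc2)c1-c1ccnc(N[C@@H]2C[CH2:5][N:1]([C:4](=[O:2])[CH3:3])[CH2:6]2)n1`.

A neural network potential named OrbMol v2 yielded both energies and geometries.

Start at the far end. An isoxazole holds a trifluoromethyl group and a phenyl group on the carbons flanking the one that bears a pyrimidine. An amino link leaves the pyrimidine carbon between its ring nitrogens and joins the pyrrolidine ring. The ring nitrogen N1 bears an acetyl group, with carbonyl carbon C4, oxygen O2 and methyl carbon C3.

The step is a turn around the bond from carbon to nitrogen in a tertiary amide.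

The methylene carbons C5 and C6 sit beside the axis on N1. They differ: C6 is bonded to the ring carbon carrying the amino link, while C5 is bonded to another methylene.

Which ring carbon faces O2 at each end? Does N1 keep its bonds in one plane on the way over, or does it fold? How far does C4-N1 stretch, and do C4-O2 and C4-C3 respond? What does the turn cost, and do the ends sit level?

C6 and C5 trade places: C6 is on the side of O2 in the first minimum, C5 in the second minimum. The dihedral angle O2-C4-N1-C5 runs from about 180° in the first minimum to 58° in the transition state and to about 0° in the second minimum. The torsion O2-C4-N1-C6 passes from about 0° in the first minimum to -59° in the transition state and to about 180° in the second minimum.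

Now the nitrogen. The sum of the three bond angles at N1 is 360° in the first minimum, about 330° at the saddle and 360° in the second minimum. At the saddle point both groups on N1 lean toward O2, one on each face of the carbonyl plane.

Then the bonds around the carbonyl carbon. C4-N1 runs from 1.36 Å through 1.44 Å at the transition state to 1.36 Å. C4-O2 comes to 1.20 Å at the transition state, against 1.22 Å in the first minimum and 1.22 Å in the second minimum. C4-C3 is 1.51 Å in the first minimum, 1.50 Å in the transition structure and 1.51 Å in the second minimum.

The potential imitates ωB97M-V/def2-TZVPD.

On to the energies.

Counting starts at the starting minimum, in gas-phase electronic energy.

The turn climbs over a 16.7 kcal/mol barrier.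

The path was followed from one starting conformer.

The end lies at 0.5 kcal/mol against the start, which counts as level.

Just one of the two paths over the top was computed.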